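`O=c1o[cH:9][cH:8][cH:4][cH:6]1.C1CC1[CH:1]=[CH2:2]>>O=C1O[C@H:9]2[CH:8]=[CH:4][C@@H:6]1[CH2:2][C@H:1]2C1CC1`

`O=c1o[cH:9][cH:8][cH:4][cH:6]1.COB(OC)[CH:1]=[CH2:2]>>COB(OC)[C@H:1]1[C@H:9]2OC(=O)[C@H:6]([CH:4]=[CH:8]2)[CH2:2]1`

Read from left to right, both reactions drawn here are of one class: each is a Diels-Alder reaction of a 2-pyrone with an alkene.

The single change between the two structures lies on C1 of the alkene: the cyclopropyl member carries a cyclopropyl ring there, and the dimethoxyboryl member carries a boron atom bearing two methoxy groups. The partner common to both is the pyrone, a six-membered ring lactone. Its ring oxygen is bonded on one side to the carbonyl carbon and on the other to C9, and the chain C9, C8, C4, C6 leads back round to the carbonyl carbon. In each alkene, C1 bears the group and C2 is a methylene end. In both reactions two bonds form, C6-C2 and C9-C1, and no bond breaks. C2-C1 drops to a single bond, as do C6-C4 and C8-C9, while C4-C8 rises to a double bond. The changed group therefore stands directly on an atom that gains a bond. Each product is a bridged bicyclic lactone with C9 and C6 as its bridgeheads. Three bridges of two atoms each join them: the ring oxygen with the carbonyl carbon, C8 with C4, and C1 with C2.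

One set of geometries, from B3LYP-D3(BJ)/def2-SVP, serves both levels; gaps of 1.0 kcal/mol or less are left uncalled; the kind of energy and the medium stay the same throughout: electronic energy, in the gas phase; the two barriers have one kind of zero: the separated molecules.

At B3LYP-D3(BJ)/def2-SVP, the cyclopropyl member has a barrier of 17.6 kcal/mol and the dimethoxyboryl member one of 12.3 kcal/mol; the gap is 5.3 kcal/mol, and the lower barrier is the dimethoxyboryl member's.

At B3LYP-D3(BJ)/def2-TZVP one finds a barrier of 21.3 kcal/mol for the cyclopropyl member and of 17.0 kcal/mol for the dimethoxyboryl member; between the two lies a gap of 4.3 kcal/mol, the dimethoxyboryl member being the lower.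

With the change of level the cyclopropyl member's barrier moves by +3.7 kcal/mol and the dimethoxyboryl member's by +4.7 kcal/mol: the gap (the dimethoxyboryl member's barrier less the cyclopropyl member's) goes from -5.3 kcal/mol to -4.3 kcal/mol and so moves by 1.0 kcal/mol.

Across 178 counted pairs of 125 reactions in this class, the same change of level moves a barrier by 4.0 kcal/mol in the median and a pair's gap by 0.4 kcal/mol, sizes without sign; eight of ten gaps move by 0.9 kcal/mol or less; counted over the 128 pairs whose gap is called at B3LYP-D3(BJ)/def2-SVP: the same order at B3LYP-D3(BJ)/def2-TZVP in 116, the other order in 1, too close to call in 11; the count holds this pair too.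

Turning to a further pair of the class, carry the gap over from B3LYP-D3(BJ)/def2-SVP to B3LYP-D3(BJ)/def2-TZVP unchanged and allow 0.9 kcal/mol, which covers eight cases of ten; a single barrier is another matter: its median move, 4.0 kcal/mol, is at least twice the gap's, 0.4 kcal/mol; these numbers are on the change of level alone, not on how true either level is.

With 1.0 kcal/mol, the move of this pair's gap lies beyond the 0.9 kcal/mol that eight of ten keep; and the order stands: the lower barrier is the dimethoxyboryl member's at B3LYP-D3(BJ)/def2-SVP and at B3LYP-D3(BJ)/def2-TZVP.

How often such an estimate holds was counted on some computed cases of the class; for further cases it may hold less often.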